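`c1c(C(C)C)ccc(c1)-n1c(=O)c(c(N(C(C)=O)C[CH:3]=[CH2:2])[c:7]n1)Oc1ccc(OC)cc1`

We have two bonds on the board, C3-C7 and C2-C3, in this reaction: `c1c(C(C)C)ccc(c1)-n1c(=O)c(c(N(C(C)=O)C[CH:3]=[CH2:2])[c:7]n1)Oc1ccc(OC)cc1>>CC(N1C[C@@H:3]([CH2:2])[c:7]2nn(c(=O)c(c12)Oc1ccc(cc1)OC)-c1ccc(C(C)C)cc1)=O`. C3-C7 forms. C2-C3 becomes a single bond. The step is an attack of an aryl radical on an allyl group that closes a five-membered ring.

Let us read the neighbourhood of these atoms. In the reactant, C7 is a ring carbon with no hydrogen, and it holds the unpaired electron. It is flanked by a ring nitrogen and by the ring carbon that bears the amide nitrogen. That amide nitrogen also carries the allyl group. C3 is the inner alkene carbon of this group, and C2 is its terminal methylene. In the product, C3 is bonded to C7, and C2 is a methylene on C3 that carries the unpaired electron.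

Our questions are these. How far apart are C3 and C7 at the saddle? What length does C2-C3 have there? How high is the barrier, and where does the step finish?

Take the alkene as drawn: we read C2-C3 measuring 1.33 Å in the path's first minimum. Now we turn to the transition state. The computed structure shows a C3-C7 separation of 2.25 Å in the transition state beside C2-C3 of length 1.35 Å at the saddle point. On the product side we find C3-C7 measuring 1.52 Å at the end of the path and C2-C3 measuring 1.48 Å at the path's product end.

Now for the energies. The scale is gas-phase electronic energy, from the minimum at the start of the path. A neural network potential named OrbMol v2 yielded energies and structures. For the climb we write down a barrier of 5.9 kcal/mol. On the balance of the step, the calculation finds a reaction energy of -29.4 kcal/mol between the path's two minima. The barrier belongs to one starting conformer. The potential imitates ωB97M-V in def2-TZVPD.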